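The forecaster could see the two structures, and it was told which bonds change, at which level and in which medium the work would be done. What it could not see was any number from the calculation. The step is drawn as `Br[C:2]([CH:7]=[CH2:4])=[CH2:5].C/[N:9]=[CH:1]/c1ccoc1>>C[N:9]1[CH2:5][C:2](Br)=[CH:7][CH2:4][C@H:1]1c1ccoc1`.

As drawn, from left to right, this step is a hetero-Diels-Alder reaction of a diene with a heterodienophile.

Partner A is `[CH2:4]=[CH:7][C:2](=[CH2:5])Br`, which bears C2, C4, C5 and C7, and partner B is `C/[N:9]=[CH:1]/c1ccoc1`, which bears C1 and N9. C4 and C5 are the two terminal methylene carbons of partner A, and the bromine stands on C2. In partner B, C1 is the imine carbon and carries the furan ring, while N9 carries a methyl group. Two bonds form, C4-C1 and C5-N9, and they close a ring of six atoms: N9, C5, C2, C7, C4 and C1. In the drawn product C7-C2 rises to a double bond, while C4-C7, C2-C5 and C1-N9 each drop to a single bond.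

How costly should the step be? The forecaster reasoned that an imine would be a sluggish partner without a strong acceptor or protonation. It reasoned that a methyl group on N9 and a furyl ring on C1 would leave the pairing of orbitals weak. The forecaster concluded that the step would be costly once the entropic cost was included.

Which forming bond should be the shorter? The forecaster reasoned that carbon-carbon bonding would be the more advanced, so C4-C1 should be the shorter forming bond. It reasoned that the lone pair on N9 would repel the approaching C5. It expected C5-N9 to form later and to stay the longer of the two.

What should the transition state look like? The forecaster judged that both lengths would lie well short of separate fragments and far from final bonds. It concluded that these lengths and the costly step would place the transition state centrally along the path.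

How high is the climb? Here the level is ωB97M-V/def2-TZVP//B3LYP-D3(BJ)/def2-SVP in the gas phase, energies are told in free energy (low modes after Grimme, 1 M) and a barrier is measured from the separated molecules, save where something else is named. The saddle point in the calculation has a single imaginary frequency of 441i cm-1, and the path has a single stage. The opening figure is a barrier of 14.2 kcal/mol at B3LYP-D3(BJ)/def2-SVP in the gas phase, in electronic energy, above the separated molecules. Next stands a barrier of 35.6 kcal/mol at ωB97M-V/def2-TZVP//B3LYP-D3(BJ)/def2-SVP in the gas phase, in free energy (low modes after Grimme, 1 M), above the separated molecules. The blind forecast of 28.0 kcal/mol for the barrier in free energy (low modes after Grimme, 1 M) above the separated molecules at ωB97M-V/def2-TZVP//B3LYP-D3(BJ)/def2-SVP in the gas phase proved 7.6 kcal/mol too low. Over the whole step the calculation gives a reaction energy of -14.9 kcal/mol at ωB97M-V/def2-TZVP//B3LYP-D3(BJ)/def2-SVP in the gas phase, in free energy (low modes after Grimme, 1 M), between the separate, relaxed molecules of the two sides.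

Where do the two forming bonds stand at the saddle point? At the carbon end of the imine, the optimised structure has a C4-C1 distance of 2.80 Å at the transition state. The forecast of 2.20 Å for C4-C1 proved 0.60 Å too short. At the nitrogen end the structure shows a C5-N9 distance of 1.83 Å. The forecast of 2.40 Å for C5-N9 proved 0.57 Å too long. The finished ring has a C4-C1 distance of 1.54 Å at the product end of the path and a C5-N9 distance of 1.46 Å.

What does it cost to bring each partner to its shape at the saddle point? The electronic distortion energy of partner A at B3LYP-D3(BJ)/def2-SVP in the gas phase, 17.7 kcal/mol, is larger than that of partner B, 5.3 kcal/mol. Against that stands an electronic interaction energy of -8.9 kcal/mol between the two distorted partners at the transition state at B3LYP-D3(BJ)/def2-SVP in the gas phase.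

The frontier orbitals come next. The gap from the HOMO of partner A to the LUMO of partner B at B3LYP-D3(BJ)/def2-SVP, 5.8 eV, is larger than the gap from the HOMO of partner B to the LUMO of partner A at B3LYP-D3(BJ)/def2-SVP, 5.0 eV.

Next come charges and bond orders. Charges are IAO charges and bond orders are Wiberg bond orders in the IAO basis, at B3LYP-D3(BJ)/def2-SVP. Partner B has given up 0.10 e of charge at the transition state, and partner A has taken up 0.10 e of charge at the transition state. At the nitrogen end, N9 carries a charge of -0.27 e on N9 at the reactant end of the path, then a charge of -0.18 e on N9 at the transition state. Its neighbour across the forming bond, C5, carries a charge of -0.27 e on C5 at the reactant end of the path, then a charge of -0.17 e on C5 at the transition state.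

How far have the forming bonds come? The saddle point has a C4-C1 bond order of 0.15 and a C5-N9 bond order of 0.55. C4-C1 has covered 15% of the way to its product bond order, and C5-N9 has covered 54% of the way to its product bond order. Of the stretching of the two forming bonds in the imaginary mode, C5-N9 makes up 94%. Of the bonds drawn double in the partners, the structure shows a C4-C7 bond order of 1.67 at the transition state, a C2-C5 bond order of 1.36 and a C1-N9 bond order of 1.54. C7-C2 stands at a C7-C2 bond order of 1.29. On average the two forming bonds stand at 35% of their change in bond order. The blind forecast that the transition state would be central does not hold: the transition state is early.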